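`O=C(C(F)(F)F)[C@:9]1(C(F)(F)F)[CH2:1][C:6](=O)[O:4]1>>O=[C:6]=[CH2:1].O=C(C(F)(F)F)[C:9](C(F)(F)F)=[O:4]`

`O=[C:6]1[CH2:1][C@@:9](C2CCC2)(C(F)(F)F)[O:4]1>>O=[C:6]=[CH2:1].FC(F)(F)[C:9](C1CCC1)=[O:4]`

One class holds both reactions shown: taken from left to right as drawn, either one is a [2+2] cycloreversion of a beta-lactone to a ketene and a carbonyl compound.

The single change between the two structures is the group on C9: a trifluoroacetyl group in the trifluoroacetyl member, a cyclobutyl group in the cyclobutyl member. The left-hand side of each reaction holds one molecule, built on a four-membered lactone ring. Its ring runs from C1 through C6 and O4 to C9 and back to C1: C1 is a methylene carbon, C6 the lactone carbonyl carbon, O4 the ring oxygen, and C9 a quaternary carbon bearing a trifluoromethyl group and the varied group. The right-hand side of each reaction holds two molecules. One is ketene, made up of C1, C6 and the oxygen on C6; it is the same molecule in both members and carries no part of the varied group. The other has C9 as its carbonyl carbon and O4 as its carbonyl oxygen. In the trifluoroacetyl member this is a diketone whose two joined carbonyl carbons each bear a trifluoromethyl group; in the cyclobutyl member it is a ketone with a cyclobutyl group and a trifluoromethyl group on C9. In both members, C1-C9 and O4-C6 break. C1-C6 rises to a double bond, and C9-O4 rises to a double bond. The varied group stands directly on C9, an atom whose bonds change, on both sides of each reaction: through its carbonyl carbon in the trifluoroacetyl member, through a ring carbon in the cyclobutyl member.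

The four reaction energies are electronic energies, computed for the gas phase; reactants and products keep the structures optimised at B3LYP-D3(BJ)/def2-SVP, at whichever level their energy is computed; one definition serves both members: right-hand side less left-hand side, taken between the separate, relaxed molecules of the two sides; lower means more negative or less positive, and a lower member is named only where the two differ by more than 1.0 kcal/mol.

The reaction energies at B3LYP-D3(BJ)/def2-SVP are 37.5 kcal/mol (the trifluoroacetyl member) and 34.6 kcal/mol (the cyclobutyl member); the cyclobutyl member's reaction energy is the lower of the two, by 2.9 kcal/mol.

The trifluoroacetyl member has a reaction energy of 37.3 kcal/mol at ωB97M-V/def2-TZVP, the cyclobutyl member one of 34.9 kcal/mol: the cyclobutyl member is lower in reaction energy by 2.4 kcal/mol.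

The difference, the cyclobutyl member's reaction energy less the trifluoroacetyl member's, is what a formal exchange would cost or give: the cyclobutyl member's reaction forwards together with the trifluoroacetyl member's backwards.

As the level changes, the trifluoroacetyl member's reaction energy shifts by -0.2 kcal/mol, the cyclobutyl member's by +0.3 kcal/mol; the difference was -2.9 kcal/mol and becomes -2.4 kcal/mol: a change of 0.5 kcal/mol.

For 170 pairs from 138 reactions of the class, this change of level shifts a reaction energy by 1.0 kcal/mol and the difference within a pair by 0.8 kcal/mol, median sizes; in eight pairs out of ten the difference changes by at most 1.4 kcal/mol; a lower member can be named at B3LYP-D3(BJ)/def2-SVP in 136 pairs: at ωB97M-V/def2-TZVP the same member is lower in 126, the other in none, and the call is too close in 10; that count includes this pair.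

Looking ahead to the next pair of this class, take the difference at ωB97M-V/def2-TZVP to be its value at B3LYP-D3(BJ)/def2-SVP: within 1.4 kcal/mol of that value eight times out of ten; the ranking is kept in 126 of 136 ranked pairs; the 0.8 kcal/mol of a difference compares with 1.0 kcal/mol for a reaction energy on its own: larger, though not double; agreement between the two settings is counted; the accuracy of either level is a separate matter.

In this pair the difference changes by 0.5 kcal/mol, within the rule's 1.4 kcal/mol; the ranking is the same both times: the cyclobutyl member lies lower at B3LYP-D3(BJ)/def2-SVP and at ωB97M-V/def2-TZVP.

How often such an estimate holds was counted on some computed cases of the class; for further cases it may hold less often.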